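Groups at the reacting atoms, straight from the drawing: `c1ccc(-[c:4]2o[cH:9][cH:8][cH:7]2)cc1.FC(F)[CH:3]=[O:5]>>FC(F)[C@H:3]1[C@:4]2(c3ccccc3)O[C@@H:9]([CH:8]=[CH:7]2)[O:5]1`. On the left is a five-membered ring with one oxygen. C4 and C9 are the two ring carbons bonded to that oxygen. C4 carries the phenyl group and C9 carries a hydrogen. C7 stands next to C4, and C8 stands next to C9. In the partner, C3 is the carbonyl carbon, double-bonded to O5; it carries a hydrogen and the difluoromethyl group.

As drawn, from left to right, this step is a hetero-Diels-Alder reaction of a diene with a heterodienophile.

Reading across the arrow, two bonds form: C4-C3 and C9-O5. C3-O5 drops to a single bond. C4-C7 drops to a single bond, and C8-C9 drops to a single bond. C7-C8 rises to a double bond. The oxygen of the original ring stays as a bridge between C4 and C9 in the product.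

The saddle point and the minima on both sides were optimised at B3LYP-D3(BJ)/def2-SVP in gas phase, and every other level here is a single point on those geometries. At the saddle point the reacting atoms form a ring of six atoms, and the transition state is endo, with the difluoromethyl group as the reference group.

Open questions for this one saddle point: how high is the barrier at each level, how far does each single point stand from the geometry's own level, and what does the dispersion term do?

Unless the sentence names something else, read every energy as electronic energy at B3LYP-D3(BJ)/def2-SVP in the gas phase and every barrier as measured from the separated molecules.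

The geometry's own level is the starting point, with a 17.9 kcal/mol barrier at B3LYP-D3(BJ)/def2-SVP in the gas phase, in electronic energy, above the separated molecules. The first single point yields a 24.9 kcal/mol barrier at B3LYP/6-31G(d)//B3LYP-D3(BJ)/def2-SVP in the gas phase, in electronic energy, above the separated molecules. The second comes to a 26.0 kcal/mol barrier at B3LYP/def2-SVP//B3LYP-D3(BJ)/def2-SVP in the gas phase, in electronic energy, above the separated molecules. Changing both functional and basis set, the calculation arrives at a 20.1 kcal/mol barrier at M06-2X/def2-TZVP//B3LYP-D3(BJ)/def2-SVP in the gas phase, in electronic energy, above the separated molecules. The last single point yields a 20.4 kcal/mol barrier at ωB97X-D/6-311+G(d,p)//B3LYP-D3(BJ)/def2-SVP in the gas phase, in electronic energy, above the separated molecules.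

Now the other end of the path, in the same order of levels. The geometry's own level returns a 3.1 kcal/mol reaction energy at B3LYP-D3(BJ)/def2-SVP in the gas phase, in electronic energy, between the separate, relaxed molecules of the two sides. Then come a 9.6 kcal/mol reaction energy at B3LYP/6-31G(d)//B3LYP-D3(BJ)/def2-SVP in the gas phase, in electronic energy, between the separate, relaxed molecules of the two sides and an 11.3 kcal/mol reaction energy at B3LYP/def2-SVP//B3LYP-D3(BJ)/def2-SVP in the gas phase, in electronic energy, between the separate, relaxed molecules of the two sides. The remaining two single points give a 0.7 kcal/mol reaction energy at M06-2X/def2-TZVP//B3LYP-D3(BJ)/def2-SVP in the gas phase, in electronic energy, between the separate, relaxed molecules of the two sides and a 1.1 kcal/mol reaction energy at ωB97X-D/6-311+G(d,p)//B3LYP-D3(BJ)/def2-SVP in the gas phase, in electronic energy, between the separate, relaxed molecules of the two sides.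

Back to the barrier: how far does each single point stand from the geometry's own level? With B3LYP-D3(BJ)/def2-SVP as the reference, B3LYP/6-31G(d)//B3LYP-D3(BJ)/def2-SVP gives a barrier, counted from the separated molecules, that is 7.0 kcal/mol higher, in electronic energy in the gas phase. Taking the levels in the same order, with B3LYP-D3(BJ)/def2-SVP as the reference, M06-2X/def2-TZVP//B3LYP-D3(BJ)/def2-SVP gives a barrier, counted from the separated molecules, that is 2.2 kcal/mol higher, in electronic energy in the gas phase. For the last one, with B3LYP-D3(BJ)/def2-SVP as the reference, ωB97X-D/6-311+G(d,p)//B3LYP-D3(BJ)/def2-SVP gives a barrier, counted from the separated molecules, that is 2.5 kcal/mol higher, in electronic energy in the gas phase.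

And the dispersion term? At B3LYP-D3(BJ)/def2-SVP, in electronic energy, the D3(BJ) dispersion term lowers the barrier, counted from the separated molecules, by 8.1 kcal/mol.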